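At the reactant end of the path stand two partners, a chain of three atoms and a substituted alkene, and the step is drawn as `[CH:1]#[N+:5][S-:4].CC[C:6](C=O)=[CH2:7]>>CC[C@@:6]1(C=O)[CH:1]=[N:5][S:4][CH2:7]1`. The step drawn here, read from left to right, is a 1,3-dipolar cycloaddition of a nitrile sulfide to an alkene. In the nitrile sulfide, C1 carries one hydrogen and is triple-bonded to N5. N5 bears the formal positive charge and is singly bonded to S4, which bears the formal negative charge. In the alkene, C6 carries an ethyl group and a formyl group and is double-bonded to C7, a methylene end. The two ends of the three-atom chain are C1 and S4, and the two alkene carbons are C6 and C7. Two bonds form: C1-C6 and S4-C7. The drawn product holds a five-membered ring. Around it run C1, N5, S4, C7 and C6. C6-C7 drops to a single bond. C1-N5 is drawn triple on the left and double on the right. The formal charges on N5 and S4 are gone in the drawn product. C1 keeps its hydrogen. C6 keeps its ethyl and formyl groups, is now bonded to four carbon atoms, and is drawn as a stereocentre.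

To follow the path, energies and bonds need a common footing. For the energies, barriers are counted from the complex of the two partners; unless something else is named they are given in electronic energy, in the gas phase, at B3LYP-D3(BJ)/def2-SVP. For the bonds, charges are IAO charges and bond orders are Wiberg bond orders in the IAO basis. The two distances to read are C1-C6 and S4-C7, the bonds that form. 26% into the stretch of the path in which the bonds change, the electronic energy at B3LYP-D3(BJ)/def2-SVP in the gas phase stands at 7.4 kcal/mol above the complex of the two partners; C1-C6 is 2.48 Å long (bond order 0.11), S4-C7 is 2.75 Å long (0.19).

The shape of the transition state is s-trans: the non-reacting carbonyl group on C6 has its oxygen on the side of its bond to C6 away from the double bond C6-C7. Where on the path does the transition state lie? The transition state lies at 40% of the stretch of the path in which the bonds change. Judged by how far the bond changes have come, the transition state is early. How high is that saddle point? The calculation gives an 8.7 kcal/mol barrier in electronic energy above the complex of the two partners at B3LYP-D3(BJ)/def2-SVP in the gas phase. Beside it stands an 11.1 kcal/mol barrier in electronic energy above the complex of the two partners at ωB97M-V/def2-TZVP//B3LYP-D3(BJ)/def2-SVP in the gas phase. The path has a single stage.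

Beyond the transition state, C1, C6, S4 and C7 are read again. 49% into the stretch of the path in which the bonds change, the electronic energy at B3LYP-D3(BJ)/def2-SVP in the gas phase stands at 7.9 kcal/mol above the complex of the two partners; C1-C6 is 2.16 Å long (bond order 0.35), S4-C7 is 2.56 Å long (0.43). The point at 49% of that stretch is not the path's end: its energy stands 40.9 kcal/mol above the minimum at the product end of the path. The step as a whole carries a -33.0 kcal/mol reaction energy in electronic energy between the minima at the two ends of the path at B3LYP-D3(BJ)/def2-SVP in the gas phase. This step's reaction energy is better taken from ωB97M-V/def2-TZVP, which on the same geometries gives -42.3 kcal/mol.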